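Trust the drawing, and nothing else yet: `C=[CH:7][C:1](N)(N)[CH2:4][NH2:8]>>N[C:1](N)=[CH2:4].C=[CH:7][NH2:8]`. C1 carries two amino groups and has two further neighbours. One neighbour is C7, the inner carbon of a vinyl group. The other is C4, a methylene carbon, and C4 bears the third amino group through N8. On the right the same atoms stand in two separate molecules. In `[CH2:4]=[C:1](N)N` both amino groups stay on C1, and C1 is doubly bonded to C4. In `C=[CH:7][NH2:8]` N8 sits on C7, and the vinyl double bond is still drawn. So the bookkeeping is short: N8-C7 forms, C1-C7 breaks, C4-N8 breaks, and C1-C4 rises to a double bond. N8 has to leave C4 for C7. At the transition state C1, C4, N8 and C7 form a ring of four atoms.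

Before any number is accepted, the terms have to be fixed: barriers are counted from the minimum at the reactant end of the path; unless something else is named they are given in electronic energy, in the gas phase, at B3LYP-D3(BJ)/def2-SVP, and bond orders are Wiberg bond orders in the IAO basis.

Look at N8 and C7 near the reactant end of the path: how far apart are they, and how firm are C1-C7 and C4-N8? 1% into the stretch of the path in which the bonds change, the electronic energy at B3LYP-D3(BJ)/def2-SVP in the gas phase stands at 23.9 kcal/mol above the minimum at the reactant end of the path; N8-C7 is 2.12 Å long (bond order 0.13), C1-C7 is 1.55 Å long (0.95), C4-N8 is 1.46 Å long (1.02). Where does the transition state lie? The transition state lies at 50% of the stretch of the path in which the bonds change. Position is one measure and height another. How high is the barrier? The computed climb comes to a 75.8 kcal/mol barrier in electronic energy above the minimum at the reactant end of the path at B3LYP-D3(BJ)/def2-SVP in the gas phase. Beside it stands an 82.2 kcal/mol barrier in electronic energy above the minimum at the reactant end of the path at ωB97M-V/def2-TZVP//B3LYP-D3(BJ)/def2-SVP in the gas phase. The path runs in one stage.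

A ring of four atoms with three bonds in play still leaves the sequence open. Do the bonds change together or one after the other? Along the path C1-C7 lags behind N8-C7, and along the path N8-C7 changes before C4-N8. And how much of the change in bond order has been made at the transition state? The three forming and breaking bonds have made 53% of their change in bond order at the transition state, on average: by that measure (under 40% early, over 60% late) it is central; where it lies on the way, in per cent of the stretch, is another measure. Of C1-C7 and C4-N8, which has come further at the transition state? At the transition state, C4-N8 is further along than C1-C7.

Now past the transition state, and back to C1-C7 and C4-N8. What remains of them, and how long is N8-C7 by now? 75% into the stretch of the path in which the bonds change, the electronic energy at B3LYP-D3(BJ)/def2-SVP in the gas phase stands at 57.5 kcal/mol above the minimum at the reactant end of the path; N8-C7 is 1.45 Å long (bond order 1.00), C1-C7 is 2.09 Å long (0.22), C4-N8 is 2.27 Å long (0.11). The point at 75% of that stretch is not the path's end: its energy stands 55.0 kcal/mol above the minimum at the product end of the path. The calculation finds a 2.5 kcal/mol reaction energy in electronic energy between the minima at the two ends of the path at B3LYP-D3(BJ)/def2-SVP in the gas phase.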